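`[Pd:6]([Br:3])(<-[C:2]1N(CCN1c1c(C)cc(cc1C)C)c1c(cc(C)cc1C)C)[C@@H:1]([CH2:5]c1c(OC)nc2c(c1C)c(N)c(C(=O)NCCCCCC)s2)C(=O)OC`

Start with what stays put. On both sides of the step, C1 carries the methyl ester and C5 carries the fused bicycle, a pyridine ring joined to a thiophene ring. That bicycle keeps its methoxy group, its ring methyl, its amine and its hexyl amide, and all of these just ride along.

Here is the step: `[Pd:6]([Br:3])(<-[C:2]1N(CCN1c1c(C)cc(cc1C)C)c1c(cc(C)cc1C)C)[C@@H:1]([CH2:5]c1c(OC)nc2c(c1C)c(N)c(C(=O)NCCCCCC)s2)C(=O)OC>>[PdH:6]<-1(<-[C:2]2N(c3c(cc(cc3C)C)C)CCN2c2c(C)cc(C)cc2C)([Br:3])<-[CH:5](=[CH:1]1C(=O)OC)c1c(C)c2c(nc1OC)sc(c2N)C(NCCCCCC)=O`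

The step is the loss of a beta hydrogen from a palladium alkyl to the metal. Reading the left side, the metal sits on C1, the carbon bearing the ester, and C5 is the next carbon out, carrying H5 and the bicycle. In the starting complex Pd6 holds a dimesityl imidazolidinylidene carbene and bromide. Energies and coordinates stem from OrbMol v2, which is a neural network potential. The right side carries the changes. As drawn, Pd6-H5 forms, and C5-H5 breaks; C5 joins Pd6 as part of the bound alkene.

The drawing leaves some things open. Where does H5 sit before it moves? At the start H5 and C5 are held by Pd6 in an agostic contact that is not drawn. What lies opposite what on the metal? On Pd6, C1 lies opposite C2 at the start and the former H5 opposite Br3 at the end, and no rearranged form was examined. How do the ester and the bicycle lie across the alkene? The bound alkene ends with its two groups on opposite sides of the double bond.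

Now the three points, starting with the atoms that trade partners. C5-H5 passes from 1.25 Å before the step to 1.66 Å in the transition state. Pd6-H5 goes from 1.55 Å in the transition structure to 1.53 Å after the step. Before the step Pd6-C5 is 2.25 Å, at the saddle point 2.22 Å. Next comes the chain between the metal and the bicycle. Pd6-C1 is 2.06 Å before the step, 2.15 Å in the transition structure and 2.26 Å after the step. C1-C5 measures 1.41 Å at the saddle, against 1.47 Å before the step and 1.37 Å after the step. Then the two ligands that stay on the metal. Pd6-Br3 is 2.45 Å before the step, 2.49 Å in the transition state and 2.54 Å after the step. At the transition state Pd6-C2 comes to 2.01 Å; it is 2.04 Å before the step and 1.98 Å after the step.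

On to the energies. OrbMol v2 was fitted to ωB97M-V/def2-TZVPD; a small network trained at that level on like steps corrected the electronic energies. One caution first: zero-point energy is missing from the electronic energies, and a hydrogen moves in this step. Gas-phase electronic energy is meant, measured from the starting form. The climb to the saddle point takes a barrier that comes to 1.5 kcal/mol. A single initial conformer lies behind the barrier. Counted from the start, the final form is 1.5 kcal/mol lower. A note on trust: one barrier of the step, forward or back, is near the error of the method. This is one step of the cycle, from a complex treated as already formed.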